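In `C[CH:4]=[N+:2]=[N-:3].C/[N:7]=[CH:6]/CCC#N>>C[C@@H:4]1[N:2]=[N:3][N:7](C)[C@@H:6]1CCC#N` the bonds to be made are C4-C6 and N3-N7, and C4-N2 and C6-N7 each drop to a single bond. The step drawn here, read from left to right, is a 1,3-dipolar cycloaddition of a diazo compound to an imine. The first molecule is diazoethane. Its carbon C4 carries a methyl group and one hydrogen and is doubly bonded to N2; N2 carries the formal positive charge and is doubly bonded to the terminal nitrogen N3, which carries the formal negative charge. The second molecule is an imine drawn as the E isomer. Its nitrogen N7 bears a methyl group, and its carbon C6 bears one hydrogen and a two-carbon chain that ends in a cyano group. That cyano group stands outside the labelled atoms and appears unchanged in the product. The new bond C4-C6 joins the carbon end of the diazo unit to the imine carbon, and the new bond N3-N7 joins the terminal nitrogen to the imine nitrogen. N2 takes no new partner, and the N2-N3 link is drawn double on both sides of the arrow. The reacting atoms are C4, N2, N3, N7 and C6, and at the saddle point they form a ring of five atoms. The product holds a new, uncharged five-membered ring: C4 now bears the methyl group and one hydrogen as a stereocentre, C6 bears the cyano-ended chain and one hydrogen as a second stereocentre, and N7 bears its methyl group as a ring nitrogen. Gas phase, electronic energies, barriers from the separated molecules; the geometries come from B3LYP-D3(BJ)/def2-SVP. Between B3LYP-D3(BJ)/def2-SVP and B3LYP-D3(BJ)/def2-TZVP this step's barrier moves by +2.0 kcal/mol: from 14.8 kcal/mol to 16.8 kcal/mol. The 61 steps of its class computed alike show +3.3 kcal/mol in the median for that change, eight of ten between +2.3 kcal/mol and +4.9 kcal/mol: this step lies under the lower end of that span. A next step of this class computed alike: its barrier at B3LYP-D3(BJ)/def2-SVP plus the class's median, give or take 1.6 kcal/mol, is what to expect at B3LYP-D3(BJ)/def2-TZVP: it held in eight of ten or more of these steps. This step's own sum, 18.1 kcal/mol, misses its barrier at B3LYP-D3(BJ)/def2-TZVP by 1.3 kcal/mol: within the allowance; the allowance is the longer of the span's two sides, so a step beyond the span's nearer end can still lie within the allowance; without the median added the miss is 2.0 kcal/mol; this step is one of the 61 steps counted.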